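One bond has to be made and one broken in `O[C@H]1C[N:8]2[C@H]1[CH2:6]2>>O[C@H]1C[NH+:8]2[C@H]1[CH-:6]2`: N8-H6 forms and C6-H6 breaks. The class of this step gathers steps that start from one molecule, drawn from two public data sets and recomputed alike, in each of which, as here, a hydrogen-nitrogen bond forms and a carbon-hydrogen bond breaks. The class takes in which changing bonds share an atom and leaves out all else in a structure; in size the members go up to 9 non-hydrogen atoms.

The reactant is a neutral bicyclic amine with five ring atoms and a hydroxyl group. N8 and a ring-fusion carbon, joined directly, are common to a four-membered ring and a three-membered ring. The four-membered ring runs on from N8 through a methylene carbon and then a carbon bearing the hydroxyl group, and that carbon closes back onto the ring-fusion carbon. The three-membered ring has C6 as its third atom. N8 has three bonds, all of them to carbon, and bears no hydrogen. C6 is a methylene carbon: it bears H6 and one other hydrogen, and its two ring bonds go to N8 and to the ring-fusion carbon. H6 starts on C6, and C6 is bonded directly to N8, the atom that receives it. New in the product is N8 with the former H6 as its fourth bond and a formal positive charge, next to C6 with one remaining hydrogen and a formal negative charge; the molecule as a whole is neutral.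

Electronic energies in the gas phase, barriers from the minimum at the reactant end of the path; both levels on geometries from B3LYP-D3(BJ)/def2-SVP. 66.8 kcal/mol at M06-2X/def2-TZVP, 65.1 kcal/mol at ωB97M-V/def2-TZVP: this step's barrier moves by -1.7 kcal/mol between the two. The 223 steps of its class computed alike show -1.2 kcal/mol in the median for that change, eight of ten between -2.5 kcal/mol and 0.0 kcal/mol: this step lies inside that span. Here the allowance outweighs the class's median move, -1.2 kcal/mol; the barrier at ωB97M-V/def2-TZVP of a next step computed alike is estimated by its barrier at M06-2X/def2-TZVP with the class's median added, give or take 1.3 kcal/mol: the sum lay that near in eight of ten or more of the steps counted. Taken as it is, this step's barrier at M06-2X/def2-TZVP misses the one at ωB97M-V/def2-TZVP by 1.7 kcal/mol; once the median is added the distance is 0.5 kcal/mol (the sum: 65.6 kcal/mol): within the allowance. This step is itself among the 223 steps counted.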